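`C=C[C:3]#[N+:7][O-:6].C[C:8](C)=[S:2]`

One position varies here: the group on C3. I try five groups on it: vinyl, cyclopropyl, trifluoromethyl, methyl and ethyl. I fix the frame before I touch a number, and I take the vinyl member as my drawing: `C=C[C:3]#[N+:7][O-:6].C[C:8](C)=[S:2]>>C=C[C:3]1=[N:7][O:6][C:8](C)(C)[S:2]1`.

What do I see on the left? `C=C[C:3]#[N+:7][O-:6]` holds a chain of three reacting atoms, C3, N7 and O6. N7 bears a formal positive charge and O6 a formal negative charge. C3-N7 is drawn as a triple bond. Its reaction partner is `C[C:8](C)=[S:2]`, with a double bond between C8 and S2. That second molecule is common to all five members. On the right stands `C=C[C:3]1=[N:7][O:6][C:8](C)(C)[S:2]1`, a ring of five atoms: C3, N7, O6, C8 and S2.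

Now the bond changes. Two bonds form: C3-S2 and O6-C8. S2-C8 drops to a single bond. C3-N7 is drawn as a double bond on the right. No bond is drawn as breaking outright. In all five members the reacting atoms form a ring of five atoms at the transition state. One picture of the bonds covers the whole series.

Next, what differs? The other four starting molecules are `[O-:6][N+:7]#[C:3]C1CC1`, `[O-:6][N+:7]#[C:3]C(F)(F)F`, `C[C:3]#[N+:7][O-:6]` and `CC[C:3]#[N+:7][O-:6]`. Each group hangs directly on C3, the carbon that takes up S2. In the product it stays outside the new ring. All five groups attach through a carbon atom. I sort them by what is drawn. Methyl, ethyl and cyclopropyl hold carbon and hydrogen joined by single bonds, and cyclopropyl adds a ring of three carbons. Vinyl carries a carbon-carbon double bond right beside C3. Trifluoromethyl carries three fluorine atoms on the carbon attached to C3.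

So I have my questions. How high is each barrier? Which other quantity changes from member to member along with it? How do the two new bonds stand at the saddle point?

Barriers come first. What follows is electronic energy at ωB97M-V/def2-TZVP on geometries from B3LYP-D3(BJ)/def2-SVP in the gas phase, with each barrier counted from the separated molecules, wherever nothing else is named. In rising order of the barrier in electronic energy above the separated molecules at ωB97M-V/def2-TZVP//B3LYP-D3(BJ)/def2-SVP in the gas phase: the cyclopropyl member, 2.8 kcal/mol, and the ethyl member, 3.3 kcal/mol, and the methyl member, 3.7 kcal/mol, and the vinyl member, 3.7 kcal/mol, about the same; the trifluoromethyl member, 5.0 kcal/mol. Across the series I count a range of 2.2 kcal/mol between the lowest and the highest value of the barrier in electronic energy above the separated molecules at ωB97M-V/def2-TZVP//B3LYP-D3(BJ)/def2-SVP in the gas phase in the series.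

I take one quantity at a time, and the reaction energy is my next one. I note a reaction energy for the vinyl member of -48.8 kcal/mol in electronic energy between the separate, relaxed molecules of the two sides at ωB97M-V/def2-TZVP//B3LYP-D3(BJ)/def2-SVP in the gas phase. Next comes a reaction energy for the cyclopropyl member of -48.4 kcal/mol in electronic energy between the separate, relaxed molecules of the two sides at ωB97M-V/def2-TZVP//B3LYP-D3(BJ)/def2-SVP in the gas phase. The calculation then has a reaction energy for the trifluoromethyl member of -52.8 kcal/mol in electronic energy between the separate, relaxed molecules of the two sides at ωB97M-V/def2-TZVP//B3LYP-D3(BJ)/def2-SVP in the gas phase. I add a reaction energy for the methyl member of -47.6 kcal/mol in electronic energy between the separate, relaxed molecules of the two sides at ωB97M-V/def2-TZVP//B3LYP-D3(BJ)/def2-SVP in the gas phase. That leaves a reaction energy for the ethyl member of -47.9 kcal/mol in electronic energy between the separate, relaxed molecules of the two sides at ωB97M-V/def2-TZVP//B3LYP-D3(BJ)/def2-SVP in the gas phase.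

Now I move to the saddle point itself. The bond orders are of Wiberg's kind, in the IAO basis and the charges are IAO charges, at B3LYP-D3(BJ)/def2-SVP. Where on the path does it sit? The transition state is early in all five members.

What length does C3-S2 have there? In rising order of the length of C3-S2 at the transition state: the trifluoromethyl member, 2.40 Å; the methyl member, 2.47 Å, and the cyclopropyl member, 2.48 Å, and the ethyl member, 2.48 Å, and the vinyl member, 2.48 Å, about the same.

I turn to the other new bond. The optimised structures have O6-C8 at 2.32 Å at the transition state of the vinyl member and O6-C8 at 2.27 Å at the transition state of the cyclopropyl member. For the remaining three members I read O6-C8 at 2.61 Å at the transition state of the trifluoromethyl member, O6-C8 at 2.30 Å at the transition state of the methyl member and O6-C8 at 2.30 Å at the transition state of the ethyl member.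

How do the two new bonds compare in progress? C3-S2 and O6-C8 are about equally far along at the transition state of the ethyl member, and O6-C8 and C3-S2 are about equally far along at the transition state of the cyclopropyl member. At the transition state of the methyl member, C3-S2 and O6-C8 are about equally far along.

Charges are my last quantity. I begin at the atom that holds the group. In rising order of the charge on C3 at the transition state: the trifluoromethyl member, -0.06 e; the cyclopropyl member, 0.05 e, and the vinyl member, 0.05 e, and the ethyl member, 0.06 e, and the methyl member, 0.06 e, about the same.

Then I look at the sulfur atom that is bonding to it. On that atom I find S2 with a charge of -0.11 e at the transition state of the vinyl member and S2 with a charge of -0.14 e at the transition state of the cyclopropyl member. The other three members give S2 with a charge of -0.02 e at the transition state of the trifluoromethyl member, S2 with a charge of -0.13 e at the transition state of the methyl member and S2 with a charge of -0.13 e at the transition state of the ethyl member.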